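`CC(C)(C)[C:7]([C-:9](C#N)[N+:1](C1CC1)=[CH2:5])=[O:4]`

What happens to this ring closure when the tert-butyl group on C7 is exchanged for a cyclobutyl group?

Good question; begin with the drawings, before any energy. The tert-butyl member runs as `CC(C)(C)[C:7]([C-:9](C#N)[N+:1](C1CC1)=[CH2:5])=[O:4]>>CC(C)(C)[C:7]1=[C:9](C#N)[N:1](C2CC2)[CH2:5][O:4]1`, and the cyclobutyl member as `N#C[C-:9]([N+:1](C1CC1)=[CH2:5])[C:7](C1CCC1)=[O:4]>>N#C[C:9]1=[C:7](C2CCC2)[O:4][CH2:5][N:1]1C1CC1`. Read the reactant from C7 outward. C7 carries the carbonyl oxygen O4, the varied group and C9. C9 carries the cyano group and N1, and N1 carries a cyclopropyl ring and the methylene end C5. The one new bond is C5-O4, joining the two ends of that chain. The product holds a five-membered ring. In the same step C7-O4 drops to a single bond, C9-C7 rises to a double bond and N1-C5 drops to a single bond.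

Now place the change. The varied group stands on C7, an atom that takes no part in the new bond but stands right beside O4, one end of that bond. The two members differ in that group and in nothing else.

That leaves three things to ask. How high is the barrier with each group? What does the transition state look like in each member? Where does each member end?

Take the barrier. The setting, unless another is named: electronic energy, ωB97M-V/def2-TZVP//B3LYP-D3(BJ)/def2-SVP, the gas phase, with a barrier measured from the reactant at its lowest located minimum. Going across the pair, from the cyclobutyl member to the tert-butyl member the barrier in electronic energy above the reactant at its lowest located minimum at ωB97M-V/def2-TZVP//B3LYP-D3(BJ)/def2-SVP in the gas phase goes down by 2.0 kcal/mol, from 8.2 kcal/mol to 6.2 kcal/mol.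

Now the transition states, one member beside the other. The bond orders are of Wiberg's kind, in the IAO basis, at B3LYP-D3(BJ)/def2-SVP. The bond to ask about is C5-O4, with O4 bound to the carbon that bears the varied group. How long is it at the saddle point? C5-O4 at the transition state of the cyclobutyl member, 2.09 Å, is longer than that bond at the transition state of the tert-butyl member, 2.03 Å. And how far has it travelled toward its final bond order? The share of its change in bond order that C5-O4 has made at the transition state of the cyclobutyl member, 30%, and that at the transition state of the tert-butyl member, 34%, are about the same. Where on the path do the two saddle points stand? The transition state is early in both members.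

Then the end of the step, the product. The reaction energy in electronic energy between the reactant and the product, each at its lowest located minimum at ωB97M-V/def2-TZVP//B3LYP-D3(BJ)/def2-SVP in the gas phase for the cyclobutyl member, -12.1 kcal/mol, and that for the tert-butyl member, -12.7 kcal/mol, are about the same.

For the method that made the geometries, the barrier in electronic energy above the reactant at its lowest located minimum at B3LYP-D3(BJ)/def2-SVP in the gas phase for the cyclobutyl member, 10.1 kcal/mol, is higher than that for the tert-butyl member, 7.8 kcal/mol.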